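The bonds that have to break in `C/C(c1ccncc1)=[C:2]1\[CH2:8][C:3](=O)[O:1]1>>CC(c1ccncc1)=[C:2]=[CH2:8].O=[C:3]=[O:1]` are C8-C3 and O1-C2, while C8-C2 and C3-O1, both single on the left, rise to double bonds on the right.

The step drawn here, read from left to right, is a loss of carbon dioxide from a 4-alkylidene beta-lactone to an allene.

What do you start from? You start from a four-membered ring made of C2, C8, C3 and O1. O1 is the ring oxygen, bonded to C2 and to C3. C3 is a carbonyl carbon, carrying a second oxygen outside the ring by a double bond. C8 is a methylene carbon, lying between C2 and C3. And what sits on C2? You find an exocyclic double bond to a carbon that bears a methyl group and a pyridine ring, attached through the ring carbon opposite its nitrogen.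

What do you have on the right? You have two molecules. In carbon dioxide, C3 bears O1 and the old carbonyl oxygen, each by a double bond. In the allene, C2 is doubly bonded on one side to C8, now a terminal methylene, and on the other to the carbon with the methyl group and the pyridine ring.

On geometries from B3LYP-D3(BJ)/def2-SVP throughout: electronic energies in the gas phase, with barriers from the reactant at its lowest located minimum.

This step's barrier reads 50.4 kcal/mol at B3LYP/def2-SVP and 49.7 kcal/mol at B3LYP-D3(BJ)/def2-SVP, a move by -0.7 kcal/mol.

Over 60 steps of the class, computed alike, that change has a median of -0.8 kcal/mol; its middle eight tenths run from -1.4 kcal/mol to -0.4 kcal/mol: this step lies inside that span.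

The barrier at B3LYP-D3(BJ)/def2-SVP of a next step computed alike is estimated by its barrier at B3LYP/def2-SVP with the class's median added, give or take 0.6 kcal/mol: the sum lay that near in eight of ten or more of the steps counted.

Two distances for this step: 0.7 kcal/mol between its barriers at B3LYP/def2-SVP and at B3LYP-D3(BJ)/def2-SVP as they stand, 0.1 kcal/mol once the median is added (49.6 kcal/mol): the latter is within the allowance.

This step belongs to the 60 steps counted.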